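Start with what the drawing shows you. In `C[S:8]CC1CC1` the sulfur S8 carries a methyl group and a cyclopropylmethyl group. That second group ends in a three-membered ring. In `C=CC[CH2:4][Br:3]` the carbon C4 carries the bromine Br3 and a chain of three further carbons, and one methylene group stands between C4 and the double bond. Both partners are neutral as drawn. Written out in full, the step is `C[S:8]CC1CC1.C=CC[CH2:4][Br:3]>>C=CC[CH2:4][S@+:8](C)CC1CC1.[Br-:3]`. The step drawn here, read from left to right, is a bimolecular alkylation of a sulfide by an alkyl halide to a sulfonium salt.

Which bonds must change to get from left to right? S8-C4 forms and C4-Br3 breaks. Compare the two sides: S8 has a third carbon neighbour on the right, and Br3 stands alone as an anion. Both changing bonds meet at C4, so C4 is the atom to keep your eye on.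

What would you expect from these structures alone? One would expect a single transition state on the path. The forecaster expected the two bonds to change in concert. The forecaster reasoned that the charged products should lie above the neutral complex. It reasoned that a late transition state should go with such products. The forecaster thought that soft sulfur should suit soft bromide. It judged that the cyclopropylmethyl arm should nudge the barrier upward a little.

Now turn to the calculation. What follows is electronic energy at B3LYP-D3(BJ)/ma-def2-SVP (with p functions on hydrogen) in a conductor-like polarizable continuum model of acetonitrile wherever nothing else is named, with each barrier counted from the complex of the two partners; the geometries were optimised in that medium too. Bond orders are Wiberg bond orders in the IAO basis and charges are IAO charges.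

Take S8-C4 and C4-Br3 as your two bonds to watch. At 3% of the stretch of the path in which the bonds change the electronic energy at B3LYP-D3(BJ)/ma-def2-SVP (with p functions on hydrogen) in a conductor-like polarizable continuum model of acetonitrile is 5.8 kcal/mol above the complex of the two partners, with S8-C4 at 2.97 Å (bond order 0.05), C4-Br3 at 2.12 Å (0.87).

Where does the transition state lie? The transition state lies at 46% of the stretch of the path in which the bonds change. The blind forecast that the transition state would be late does not hold: the two forming and breaking bonds have made 45% of their change in bond order at the transition state, on average: by that measure (under 40% early, over 60% late) it is central; where it lies on the way, in per cent of the stretch, is another measure.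

How high is the climb to that point? The calculation gives a barrier of 20.3 kcal/mol in electronic energy above the complex of the two partners at ωB97M-V/def2-TZVP//B3LYP-D3(BJ)/ma-def2-SVP (with p functions on hydrogen) in a conductor-like polarizable continuum model of acetonitrile. The path's own profile has a barrier of 14.4 kcal/mol in electronic energy above the complex of the two partners at B3LYP-D3(BJ)/ma-def2-SVP (with p functions on hydrogen) in a conductor-like polarizable continuum model of acetonitrile. The blind forecast of 24.0 kcal/mol for the barrier in electronic energy above the complex of the two partners at B3LYP-D3(BJ)/ma-def2-SVP (with p functions on hydrogen) in a conductor-like polarizable continuum model of acetonitrile came out 9.6 kcal/mol too high.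

Do the two bonds change together or one after the other? S8-C4 reaches half of its change at 56% of the stretch of the path in which the bonds change, and C4-Br3 reaches half of its change at 44% of that stretch. The blind forecast that the two bonds would change together along the path has the numbers leaning against it: they put C4-Br3 ahead, though not by enough on every measure for a firm call.

As for the form of the path, the forecast that the path would run in one stage holds: the path runs in one stage.

Back to S8-C4 and C4-Br3. At 100% of the stretch of the path in which the bonds change the electronic energy at B3LYP-D3(BJ)/ma-def2-SVP (with p functions on hydrogen) in a conductor-like polarizable continuum model of acetonitrile is 1.9 kcal/mol below the complex of the two partners, with S8-C4 at 1.97 Å (bond order 0.89), C4-Br3 at 3.03 Å (0.04). The point at 100% of that stretch is not the path's end: its energy stands 10.1 kcal/mol above the minimum at the product end of the path. The step has a -12.0 kcal/mol reaction energy in electronic energy between the minima at the two ends of the path at B3LYP-D3(BJ)/ma-def2-SVP (with p functions on hydrogen) in a conductor-like polarizable continuum model of acetonitrile. The forecast that the charged products would lie above the neutral complex does not hold at this level.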